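I look at what is drawn. The cyanomethyl member runs `N#CC[N:6]=[N+:3]=[N-:8].COC[CH:5]=[C:1](C)C>>COC[C@@H:5]1[N:8]=[N:3][N:6](CC#N)[C:1]1(C)C`. The methoxymethyl member runs `COC[N:6]=[N+:3]=[N-:8].COC[CH:5]=[C:1](C)C>>COC[N:6]1[N:3]=[N:8][C@H:5](COC)[C:1]1(C)C`. Each azide has N6, N3 and N8 in a row. N6 carries a methylene. On that methylene sits a cyano group in one member and a methoxy group in the other. That is the one change. The alkene partner stays as it is. Its C1 carries two methyl groups. Its C5 carries a hydrogen and a methoxymethyl chain. Two bonds form: N6-C1 and N8-C5. The new ring has five atoms: N6, N3, N8, C5 and C1. So the varied group stands one carbon away from N6, an atom that gains a bond.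

What should the change do? The forecaster reasoned that the alkene's filled pi orbital would feed the azide's empty one. It expected a better electron acceptor on the azide side to give a lower barrier. The cyano group should pull electron density inductively through the methylene and bring the acceptor orbital down. The methoxy group would be a much weaker pull, and its oxygen lone pairs could not reach the azide. The forecaster concluded that the cyanomethyl member would have the lower barrier. It also expected the effect to weaken on its way through one saturated carbon.

For the energies, here the level is ωB97M-V/def2-TZVP//B3LYP-D3(BJ)/def2-SVP in the gas phase, energies are told in electronic energy and a barrier is measured from the separated molecules, save where something else is named. On the direction of the effect, the blind forecast that the cyanomethyl member would have the lower barrier holds: the barrier in electronic energy above the separated molecules at ωB97M-V/def2-TZVP//B3LYP-D3(BJ)/def2-SVP in the gas phase for the cyanomethyl member, 17.6 kcal/mol, is lower than that for the methoxymethyl member, 19.9 kcal/mol. The blind forecast of 1.5 kcal/mol for the gap by which the cyanomethyl member would lie below the other, both barriers taken in electronic energy above the separated molecules at ωB97M-V/def2-TZVP//B3LYP-D3(BJ)/def2-SVP in the gas phase, came out 0.8 kcal/mol too small, which counts as a hit. Read from the cyanomethyl member to the other, the barrier in electronic energy above the separated molecules at ωB97M-V/def2-TZVP//B3LYP-D3(BJ)/def2-SVP in the gas phase of the methoxymethyl member lies 2.3 kcal/mol above that of the cyanomethyl member.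

I turn to the transition states. The varied group stands at N6. The next bond to ask about is N6-C1. N6-C1 at the transition state of the methoxymethyl member, 2.21 Å, is shorter than that bond at the transition state of the cyanomethyl member, 2.26 Å. Now I set each member's two forming bonds side by side. N8-C5 at the transition state of the cyanomethyl member, 2.14 Å, is shorter than N6-C1, 2.26 Å. N8-C5 at the transition state of the methoxymethyl member, 2.11 Å, is shorter than N6-C1, 2.21 Å.

How far have the bonds come? I fix the measure: bond orders are Wiberg bond orders in the IAO basis, at B3LYP-D3(BJ)/def2-SVP. The two members are about the same in the N8-C5 distance, the mean share of their change in bond order that the two forming bonds have made and the synchronicity, all at the transition state. And where on the path do the saddle points stand? The transition state is early in both members.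

I move to the end of the step, the closed ring. The reaction energy in electronic energy between the separate, relaxed molecules of the two sides at ωB97M-V/def2-TZVP//B3LYP-D3(BJ)/def2-SVP in the gas phase for the cyanomethyl member, -36.3 kcal/mol, is lower than that for the methoxymethyl member, -35.2 kcal/mol. One pair of barriers remains. The barrier in electronic energy above the separated molecules at B3LYP-D3(BJ)/def2-SVP in the gas phase for the methoxymethyl member, 13.0 kcal/mol, is higher than that for the cyanomethyl member, 10.7 kcal/mol.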